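`[H]/N=[C:5](/NC(N)=O)[O:3]/[C-:2]=[O+]\[H]`

A: The bonds come before anything else. C2-C5 forms, C5-O3 breaks. Here is the step with its labels: `[H]/N=[C:5](/NC(N)=O)[O:3]/[C-:2]=[O+]\[H]>>[H]/N=[C:5](/NC(N)=O)[C:2](O)=[O:3]`.

B: So the imidoyl carbon C5 leaves the oxygen O3 and ends up on the neighbouring carbon C2. What does C2 carry at the start?

A: In `[H]/N=[C:5](/NC(N)=O)[O:3]/[C-:2]=[O+]\[H]` it is drawn with a negative formal charge, between O3 and a protonated oxygen that bears the positive formal charge. In `[H]/N=[C:5](/NC(N)=O)[C:2](O)=[O:3]` both formal charges are gone, and C2 is the carbon of a carboxylic acid group attached to C5.

B: And O3?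

A: It stays on C2. C2-O3 rises to a double bond, and the bond from C2 to the protonated oxygen drops to a single bond, as the drawn structures show.

B: Three reacting atoms, then. What shape do they take at the saddle point?

A: There C2, O3 and C5 form a ring of three atoms. The saddle point and the minima on both sides were optimised at B3LYP-D3(BJ)/def2-SVP, in the gas phase. The other levels are single points on those geometries.

B: Then my questions are these. How far does the barrier move when the level changes? Which way does each change go? And what does the dispersion term do by itself?

A: A convention before any energy: barriers are counted from the minimum at the reactant end of the path; unless something else is named they are given in electronic energy, in the gas phase, at B3LYP-D3(BJ)/def2-SVP.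

B: Good. Start with the dispersion term.

A: As for that, at B3LYP-D3(BJ)/def2-SVP, in electronic energy, the D3(BJ) dispersion term moves the barrier, counted from the minimum at the reactant end of the path, by 0.3 kcal/mol, which counts as about the same.

B: What happens at the two single-point levels that remain?

A: For the migration of C5, set against B3LYP-D3(BJ)/def2-SVP, M06-2X/def2-TZVP//B3LYP-D3(BJ)/def2-SVP raises the barrier, counted from the minimum at the reactant end of the path, by 3.8 kcal/mol, both in electronic energy in the gas phase.

B: And the remaining level?

A: Here, set against B3LYP-D3(BJ)/def2-SVP, ωB97M-V/def2-TZVP//B3LYP-D3(BJ)/def2-SVP raises the barrier, counted from the minimum at the reactant end of the path, by 2.4 kcal/mol, both in electronic energy in the gas phase.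

B: Those are the shifts. How high is the barrier itself at each level?

A: For this three-atom saddle point, with the saddle point and the minima on both sides kept as optimised at B3LYP-D3(BJ)/def2-SVP, the barrier in electronic energy above the minimum at the reactant end of the path in the gas phase comes to 31.5 kcal/mol at B3LYP-D3(BJ)/def2-SVP, 31.7 kcal/mol at B3LYP/def2-SVP, 35.3 kcal/mol at M06-2X/def2-TZVP and 33.8 kcal/mol at ωB97M-V/def2-TZVP.

B: What about the energy of the acid against the starting structure? Begin with the geometry's own level.

A: The calculation finds a reaction energy of -50.9 kcal/mol in electronic energy between the minima at the two ends of the path at B3LYP-D3(BJ)/def2-SVP in the gas phase.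

B: With the dispersion term left out?

A: Then the step has a reaction energy of -50.0 kcal/mol in electronic energy between the minima at the two ends of the path at B3LYP/def2-SVP//B3LYP-D3(BJ)/def2-SVP in the gas phase.

B: And the two single-point levels, in the same order as for the shifts?

A: One of them yields a reaction energy of -47.3 kcal/mol in electronic energy between the minima at the two ends of the path at M06-2X/def2-TZVP//B3LYP-D3(BJ)/def2-SVP in the gas phase.

B: And the other?

A: It comes out with a reaction energy of -47.7 kcal/mol in electronic energy between the minima at the two ends of the path at ωB97M-V/def2-TZVP//B3LYP-D3(BJ)/def2-SVP in the gas phase.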